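Let us put the step on the board: `O=c1o[cH:8][cH:3][cH:5][cH:7]1.COB(OC)[CH:9]=[CH2:2]>>COB(OC)[C@H:9]1[C@H:8]2OC(=O)[C@H:7]([CH:5]=[CH:3]2)[CH2:2]1`. The forecaster pictured the four carbons from C8 through C3 and C5 to C7 adding across the double bond of the boron compound in one event, with two new bonds forming at once.

As drawn, from left to right, this step is a Diels-Alder reaction of a 2-pyrone with an alkene. Partner A is `O=c1[cH:7][cH:5][cH:3][cH:8]o1`, which bears C3, C5, C7 and C8, and partner B is `[CH2:2]=[CH:9]B(OC)OC`, which bears C2 and C9. Let us read the drawing before anything else. The ring of partner A holds six atoms, with C7 next to the carbonyl carbon and C8 next to the ring oxygen. In partner B, C9 bears the boron with its two methoxy groups, and C2 is the methylene end. C7-C2 and C8-C9 are the two new bonds, C5-C3 rises to a double bond, and C7-C5, C3-C8 and C2-C9 each drop to a single bond.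

Now the forecaster's line of thought. The forecaster reasoned, mistakenly, that C7 would be the electron-poor end of the four-carbon unit; in this 2-pyrone that end is C8. By the same mistake, it reasoned that C8 would carry more electron density, when C7 is the more electron-rich end. The forecaster expected the boron group to polarise the double bond and make C2 the more nucleophilic end, which is also mistaken: that group is a weak π acceptor and makes C2 the more electrophilic end. On the forecaster's premises, the natural pairing would be C2 reaching toward C7, with the contact between C8 and C9 lagging. The forecaster expected C7-C2 to be clearly the shorter contact and C8-C9 appreciably longer. The forecaster judged that the transition state would be central. For the energy, the forecaster expected no strong match between partner A and partner B. It thought that partner A would have to pay for the loss of its ring stabilisation at the transition state. From these thoughts the forecaster inferred a barrier above the complex of the partners.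

Now to the calculation. The saddle point carries a single imaginary frequency of 468i cm-1, and the path has a single stage. On the carbonyl side of the ring, the optimised structure has C7-C2 measuring 2.20 Å at the transition state. The forecast of 2.15 Å for C7-C2 came out 0.05 Å too short, which counts as a hit. On the oxygen side of the ring, we find C8-C9 measuring 2.17 Å. The forecast of 2.45 Å for C8-C9 came out 0.28 Å too long. For scale, the end of the path has C7-C2 measuring 1.57 Å at the product end of the path and C8-C9 measuring 1.56 Å.

By bond order is meant the Wiberg bond order in the IAO basis, by charge the IAO charge, at B3LYP-D3(BJ)/def2-SVP. How far have the two new bonds come? The saddle point has a bond order of 0.39 for C7-C2 at the transition state and a bond order of 0.39 for C8-C9. Inside partner A, the transition state shows a bond order of 1.50 for C5-C3, a bond order of 1.34 for C7-C5 and a bond order of 1.33 for C3-C8. Partner B, at the transition state, has a bond order of 1.44 for C2-C9. C7-C2 has covered 41% of the way to its product bond order, and C8-C9 has covered 40% of the way to its product bond order. The two forming bonds have made 41% of their change in bond order on average. The blind forecast that the transition state would be central holds: the transition state is central.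

Let us turn to the energies. What follows is electronic energy at ωB97M-V/def2-TZVP on geometries from B3LYP-D3(BJ)/def2-SVP in the gas phase wherever nothing else is named, with each barrier counted from the complex of the two partners. What does it take to bring the partners into shape? The electronic distortion energy of partner B at B3LYP-D3(BJ)/def2-SVP in the gas phase, 10.8 kcal/mol, is smaller than that of partner A, 22.7 kcal/mol. Against that stands an electronic interaction energy of -21.1 kcal/mol between the two distorted partners at the transition state at B3LYP-D3(BJ)/def2-SVP in the gas phase. Then the frontier orbitals: the gap from the HOMO of partner B to the LUMO of partner A at B3LYP-D3(BJ)/def2-SVP, 5.5 eV, is smaller than the gap from the HOMO of partner A to the LUMO of partner B at B3LYP-D3(BJ)/def2-SVP, 6.1 eV. The whole step comes with a reaction energy in electronic energy between the minima at the two ends of the path at ωB97M-V/def2-TZVP//B3LYP-D3(BJ)/def2-SVP in the gas phase that comes to -21.7 kcal/mol. How high is the climb? From the separated molecules, the calculation gives a barrier of 12.3 kcal/mol in electronic energy above the separated molecules at B3LYP-D3(BJ)/def2-SVP in the gas phase. The main figure for this step is a barrier of 23.4 kcal/mol in electronic energy above the complex of the two partners at ωB97M-V/def2-TZVP//B3LYP-D3(BJ)/def2-SVP in the gas phase. The blind forecast of 22.0 kcal/mol for the barrier in electronic energy above the complex of the two partners at ωB97M-V/def2-TZVP//B3LYP-D3(BJ)/def2-SVP in the gas phase came out 1.4 kcal/mol too low, which counts as a hit.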